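`C1CC(/[N:5]=[CH:1]/[C:4]2=[C:2]([CH3:3])CCC2)C1>>C1CC([NH:5]/[CH:1]=[C:4]2/CCC[C:2]2=[CH2:3])C1`

`N#Cc1ccc(/[N:5]=[CH:1]/[C:4]2=[C:2]([CH3:3])CCC2)cc1>>N#Cc1ccc([NH:5]/[CH:1]=[C:4]2/CCC[C:2]2=[CH2:3])cc1`

The two reactions shown share their class: either one, taken from left to right as drawn, is a [1,5] sigmatropic shift of hydrogen from a methyl group, cis to the imine carbon and facing the lone pair of nitrogen, to the nitrogen of a 1-azadiene, giving a dienamine.

The cyclobutyl member and the 4-cyanophenyl member both contain a five-membered carbocycle that bears a methyl group and, on the neighbouring ring carbon, an imine. On the left-hand side of each reaction, the ring atoms C2 and C4 are joined by a double bond. C2 bears the methyl carbon C3, which holds H3, and C4 bears the imine carbon C1, joined by a double bond to N5. On the right-hand side stands the dienamine, in which C3 is a terminal methylene carbon and N5 holds the former H3.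

The right-hand side has the new bond N5-H3, and C3-H3 is lost. C3-C2 rises to a double bond and C4-C1 rises to a double bond. C2-C4 drops to a single bond and C1-N5 drops to a single bond.

The one group that is changed is the substituent on N5: a cyclobutyl ring in the cyclobutyl member, a 4-cyanophenyl ring in the 4-cyanophenyl member. On both sides of each reaction, this group is attached directly to N5, through one of its ring carbons, and N5 is itself an atom whose bonds change. In the 4-cyanophenyl member, the cyano group stands on the ring carbon opposite the one bonded to N5.

The structures of reactants and products were optimised once, at B3LYP-D3(BJ)/def2-SVP, and their harmonic frequencies come from that level too; a difference of 1.0 kcal/mol or less is too close to call; above that, the lower reaction energy is the more negative or less positive one; a reaction energy is, for both members, the difference between the reactant and the product, each at its lowest located minimum, left-hand side subtracted from right-hand side; neither the level nor the medium changes: each number is a reaction energy at B3LYP-D3(BJ)/def2-SVP in the gas phase; in the free energies the temperature is 298.15 K and each molecule is an ideal gas at 1 atm.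

The reaction energies in electronic energy are 6.7 kcal/mol (the cyclobutyl member) and 4.2 kcal/mol (the 4-cyanophenyl member); the difference comes to 2.5 kcal/mol, and the lower value belongs to the 4-cyanophenyl member.

In free energy, 7.8 kcal/mol is computed as the reaction energy of the cyclobutyl member, 5.5 kcal/mol as that of the 4-cyanophenyl member, so that the 4-cyanophenyl member lies 2.3 kcal/mol lower.

The 4-cyanophenyl member's reaction energy less the cyclobutyl member's equals the energy of an exchange on paper, in which the 4-cyanophenyl member's reaction runs forwards and the cyclobutyl member's backwards.

From electronic energy to free energy, +1.1 kcal/mol is the shift of the cyclobutyl member's reaction energy and +1.3 kcal/mol that of the 4-cyanophenyl member's; that takes the difference from -2.5 kcal/mol to -2.3 kcal/mol: a change of 0.2 kcal/mol.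

For this class the count runs over 146 pairs, which draw on 120 reactions: one reaction energy shifts by 1.1 kcal/mol and a pair's difference by 0.5 kcal/mol (median sizes); in eight pairs out of ten the difference changes by 0.9 kcal/mol at most; a lower member can be named in electronic energy in 95 pairs: in free energy the same member is lower in 80, the other in none, and the call is too close in 15; this pair is one of the pairs counted for the class.

If a pair is a new one of this class, estimate the difference in free energy by the one in electronic energy; eight times out of ten the two lie within 0.9 kcal/mol; of the 95 ranked pairs the ranking survives in 80; for a single reaction energy the median shift is 1.1 kcal/mol: at least twice a difference's 0.5 kcal/mol; what is measured is the change of the kind of energy, not the error of the harmonic treatment.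

For this pair the rule is off by 0.2 kcal/mol, a miss within the 0.9 kcal/mol that covers eight pairs in ten; the ranking is the same both times: the 4-cyanophenyl member lies lower in electronic energy and in free energy.

How often such an estimate holds was counted on some computed cases of the class; for further cases it may hold less often.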